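`C[N:3]1[C:5](=[O:1])[C:2](=O)[C:6](Cl)=[C:8]1c1cc(F)cc(F)c1`

N3-C5 and C5-C2 are the two bonds at stake in `C[N:3]1[C:5](=[O:1])[C:2](=O)[C:6](Cl)=[C:8]1c1cc(F)cc(F)c1>>C/[N:3]=[C:8](\c1cc(F)cc(F)c1)[C:6](Cl)=[C:2]=O.[C-:5]#[O+:1]`: both break, and no bond between new partners forms. The starting material is a five-membered ring of one nitrogen and four carbons, with two neighbouring carbonyl groups and one carbon-carbon double bond in the ring. N3 carries a methyl group and is an amide nitrogen to the carbonyl at C5, whose oxygen is O1. C2 is the ketone carbon next door, with its own oxygen. C6 carries a chlorine atom and is double-bonded to C8, and C8, which closes the ring back to N3, carries a phenyl ring with fluorine at both meta positions. With both of its ring bonds gone, C5 leaves with O1 as a free molecule of carbon monoxide, and C5-O1 goes from a double to a triple bond. The other product is an open chain. In it N3-C8 rises to a double bond, C6-C8 drops to a single bond, and C2-C6 rises to a double bond, which leaves C2 with two double bonds, one to C6 and one to its oxygen.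

We have computed 37 reactions of this reaction's class ourselves and counted them into a card (the numbers of one class's reactions, counted together); as drawn, each of them is a loss of carbon monoxide from a pyrrole-2,3-dione to an imidoylketene; they all start from a 1-methylpyrrole-2,3-dione with an aryl or hetaryl group at position 5 and hydrogen, a methyl group or chlorine at position 4. At ωB97M-V/def2-TZVP//B3LYP-D3(BJ)/def2-SVP in the gas phase, all energies are electronic; a barrier counts from the minimum at the reactant end of the path. On the card the middle eight tenths of the barriers run from 43.7 kcal/mol to 47.9 kcal/mol, around a median of 47.3 kcal/mol. For a member left out, the estimate by the others' median lies 0.9 kcal/mol from its calculated barrier on the mean; it comes within two kcal/mol for 86% of the members. Without this reaction in the count the card's median, its estimate, is 47.3 kcal/mol. The barrier that the calculation finds for this reaction is 46.9 kcal/mol. The range of eight in ten of the card's barriers has this one inside it. The estimate came out 0.4 kcal/mol too high, a miss smaller than the card's mean error of 0.9 kcal/mol. At the saddle point, eight of ten of the card's reactions show N3-C5 at 2.08 Å to 2.16 Å; estimate 2.11 Å, calculation 2.16 Å; eight of ten of the card's reactions show C5-C2 at 2.27 Å to 2.31 Å; estimate 2.30 Å, calculation 2.29 Å.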